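`Fc1cccc(-c2cc[c:5]([N+:9]#[C-:7])cc2)c1`

I start at the reacting carbon and look at what it carries. C5 is a ring carbon. It bears N9, and N9 is triple-bonded to C7, with the positive charge drawn on N9 and the negative charge on C7. The two ring neighbours of C5 each bear a hydrogen, and nothing else stands beside it. I take `Fc1cccc(-c2cc[c:5]([N+:9]#[C-:7])cc2)c1>>Fc1cccc(-c2cc[c:5]([C:7]#[N:9])cc2)c1` as my model. C5-C7 forms and C5-N9 breaks, in the same step. The link between C7 and N9 stays, and the product has a cyano group on C5. Those two bond changes are common to all twelve members.

Now I look for what differs. Only one thing does: the group para to C5. I sort the twelve by the atom that ties this group to the ring.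

Seven tie it through a carbon of a second ring. These are the 3-fluorophenyl, 4-pyridyl, 4-acetylphenyl, 4-fluorophenyl, 4-(trifluoromethyl)phenyl, 3-cyanophenyl and 2-chlorophenyl members. Within that set, I note the place of the extra feature. In the 2-chlorophenyl member, `[C-]#[N+]c1ccc(-c2ccccc2Cl)cc1`, the chlorine sits on the ring carbon next to the link between the rings. In the 4-pyridyl member, `[C-]#[N+]c1ccc(-c2ccncc2)cc1`, a ring nitrogen stands opposite that link.

Four tie it through a saturated carbon: benzyl, cyclopropyl, methoxymethyl and tert-butyl, the last drawn as `[C-]#[N+]c1ccc(C(C)(C)C)cc1`. One ties it through oxygen: the isopropoxy member, `[C-]#[N+]c1ccc(OC(C)C)cc1`.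

So I have three groups, and every difference lies across the ring from C5. My question is plain. How high is the barrier, and how does it vary across these twelve?

I fix my terms before I count anything: unless something else is named, an energy here is an electronic energy at ωB97M-V/def2-TZVP on geometries from B3LYP-D3(BJ)/def2-SVP in the gas phase, and a barrier is counted from the reactant at its lowest located minimum. Here are all twelve, in rising order of the barrier in electronic energy above the reactant at its lowest located minimum at ωB97M-V/def2-TZVP//B3LYP-D3(BJ)/def2-SVP in the gas phase: the isopropoxy member, 36.8 kcal/mol, and the cyclopropyl member, 37.0 kcal/mol, and the 4-fluorophenyl member, 37.1 kcal/mol, and the benzyl member, 37.1 kcal/mol, and the methoxymethyl member, 37.1 kcal/mol, and the tert-butyl member, 37.1 kcal/mol, and the 3-cyanophenyl member, 37.2 kcal/mol, and the 3-fluorophenyl member, 37.2 kcal/mol, and the 4-(trifluoromethyl)phenyl member, 37.2 kcal/mol, and the 4-acetylphenyl member, 37.2 kcal/mol, and the 4-pyridyl member, 37.2 kcal/mol, and the 2-chlorophenyl member, 37.3 kcal/mol, about the same. I want the width of that spread in one number, and the calculation puts it at a range of 0.5 kcal/mol between the lowest and the highest value of the barrier in electronic energy above the reactant at its lowest located minimum at ωB97M-V/def2-TZVP//B3LYP-D3(BJ)/def2-SVP in the gas phase in the series. A second spread belongs beside it, a range of 0.7 kcal/mol between the lowest and the highest value of the barrier in electronic energy above the reactant at its lowest located minimum at B3LYP-D3(BJ)/def2-SVP in the gas phase in the series.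

Next I ask about one other quantity, the reaction energy. How does it run across my three groups? I begin with the oxygen-tied group, where the calculation has a reaction energy of -20.8 kcal/mol in electronic energy between the separate, relaxed molecules of the two sides at ωB97M-V/def2-TZVP//B3LYP-D3(BJ)/def2-SVP in the gas phase for the isopropoxy member. Among the saturated carbons I pick the three-membered ring, which comes with a reaction energy of -20.2 kcal/mol in electronic energy between the separate, relaxed molecules of the two sides at ωB97M-V/def2-TZVP//B3LYP-D3(BJ)/def2-SVP in the gas phase for the cyclopropyl member. The next saturated carbon is the quaternary one, with a reaction energy of -20.0 kcal/mol in electronic energy between the separate, relaxed molecules of the two sides at ωB97M-V/def2-TZVP//B3LYP-D3(BJ)/def2-SVP in the gas phase for the tert-butyl member. From the second-ring set I take the chlorine case, computed at a reaction energy of -19.7 kcal/mol in electronic energy between the separate, relaxed molecules of the two sides at ωB97M-V/def2-TZVP//B3LYP-D3(BJ)/def2-SVP in the gas phase for the 2-chlorophenyl member.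

Now I turn to the geometry of the saddle point. How long are the two bonds in play? The oxygen-tied member has C5-C7 at 1.62 Å and C5-N9 at 1.81 Å at the transition state of the isopropoxy member. The chlorine case has C5-C7 at 1.64 Å and C5-N9 at 1.79 Å at the transition state of the 2-chlorophenyl member.

Lengths are one measure, and bond orders are another. I define those now: the bond orders are of Wiberg's kind, in the IAO basis, at B3LYP-D3(BJ)/def2-SVP. How far has the change gone in these same two members? For the oxygen-tied group, the two forming and breaking bonds have made 63% of their change in bond order on average at the transition state of the isopropoxy member. For the chlorine case, the two forming and breaking bonds have made 61% of their change in bond order on average at the transition state of the 2-chlorophenyl member.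

How evenly do the two bonds change? The optimised saddle point of the oxygen-tied group has a synchronicity of 0.97 at the transition state of the isopropoxy member. The chlorine case has a synchronicity of 0.98 at the transition state of the 2-chlorophenyl member.

One question remains: where on the path does the saddle point stand? The transition state is late in all twelve members.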